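Before pairing up orbitals, the two molecules need names: partner A is `[CH2-:5]/[N+:1](C)=[CH:8]/C#N`, which bears N1, C5 and C8, and partner B is `[CH:6]#[C:3]C(C)(C)C`, which bears C3 and C6. The calculation places the HOMO of partner A at -5.3 eV at B3LYP-D3(BJ)/def2-SVP and the LUMO of partner A at -1.5 eV at B3LYP-D3(BJ)/def2-SVP. For the alkyne it finds the HOMO of partner B at -7.3 eV at B3LYP-D3(BJ)/def2-SVP and the LUMO of partner B at 1.3 eV at B3LYP-D3(BJ)/def2-SVP. Which pairing of filled and empty orbitals lies closer? Here the gap from the HOMO of partner B to the LUMO of partner A at B3LYP-D3(BJ)/def2-SVP, 5.8 eV, is smaller than the gap from the HOMO of partner A to the LUMO of partner B at B3LYP-D3(BJ)/def2-SVP, 6.6 eV.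

Now the drawn structures. Partner A has a methylene end, C5, carrying the formal negative charge, a central N1 with a methyl group and the formal positive charge, and C8, which bears the cyano group. Partner B is a terminal alkyne: C3 carries the tert-butyl group and C6 carries only hydrogen. In the product C8-C3 forms and C5-C6 forms, so a five-membered ring closes. The cyano-bearing carbon ends up next to the tert-butyl-bearing carbon. The triple bond C3-C6 drops to a double bond, and the double bond N1-C8 drops to a single bond.

How close have the two ends come at the saddle point? In the optimised structure C8-C3 at the transition state, 2.62 Å, is longer than C5-C6, 2.32 Å. For comparison, the finished ring has C8-C3 measuring 1.55 Å at the product end of the path and C5-C6 measuring 1.51 Å.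

How much bonding is there at these distances? A word on definitions: bond orders are Wiberg bond orders in the IAO basis and charges are IAO charges, at B3LYP-D3(BJ)/def2-SVP. By that count C8-C3 has covered 19% of the way to its product bond order at the transition state, and C5-C6 has covered 25% of the way to its product bond order. The alkyne bond itself shows a bond order of 2.62 for C3-C6. Where does this put the saddle point between the two ends of the path? The answer is that the transition state is early, and along the path the bonds change in one stage.

Which way do electrons move between the partners? The charges say that partner A has given up 0.06 e of charge at the transition state.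

What does the climb cost? The convention comes next: unless something else is named, an energy here is an electronic energy at ωB97M-V/def2-TZVP on geometries from B3LYP-D3(BJ)/def2-SVP in the gas phase, and a barrier is counted from the complex of the two partners. The step has a barrier in electronic energy above the complex of the two partners at ωB97M-V/def2-TZVP//B3LYP-D3(BJ)/def2-SVP in the gas phase that comes to 8.6 kcal/mol. What does bending each partner into shape cost? On that point the electronic distortion energy of partner B at B3LYP-D3(BJ)/def2-SVP in the gas phase, 9.2 kcal/mol, is larger than that of partner A, 6.3 kcal/mol. Where does the step end? The ring closure comes with a -67.5 kcal/mol reaction energy in electronic energy between the minima at the two ends of the path at ωB97M-V/def2-TZVP//B3LYP-D3(BJ)/def2-SVP in the gas phase.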